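Let us look at what the forecaster had in hand, and what it lacked. It saw the two drawn structures, the list of bonds that change, and the question; it saw no number of any calculation. You can see the same things. The reactant is `C[C:3](C)(N)[CH:1]1[C-:9]=[NH+:6]C=[CH:5]1`, a ring of five atoms in which C1 carries one hydrogen and the side-chain carbon C3. C3 bears two methyl groups and an amino group. Next to C1 in the ring is C9, drawn with a negative formal charge, and next to C9 is N6, drawn with a positive one. The product is `C[C:3](C)(N)[c:9]1[nH:6]c[cH:5][cH:1]1`, where the same side chain is attached to C9.

Which bonds must change? Between the two drawings C3-C1 breaks and C3-C9 forms. C1 and C9 are neighbours, so the three reacting atoms make a ring of three at the saddle point.

How did the forecaster get from there to numbers? The forecaster reasoned that a reactant with separated charges should be high in energy. It reasoned that the product, a conjugated ring without formal charges, should be very much more stable. The forecaster argued that C3 could take up positive character with help from the amino group and the two methyl groups. It thought that C9 would take up the incoming group readily. From the unstable reactant and the stabilised product the forecaster concluded that the transition state should look like the reactant, with the old bond stretched only a little and the new one still long. The forecaster inferred that the barrier would be moderate.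

Now the geometry at the saddle point. The calculation gives lengths of 2.48 Å for C3-C9 and 2.38 Å for C3-C1 at the transition state. What do these distances mean in bonding terms? A convention is needed here: charges are IAO charges and bond orders are Wiberg bond orders in the IAO basis, at B3LYP-D3(BJ)/def2-SVP on the data set's geometries. The calculation gives a bond order of 0.28 for C3-C1 at the transition state and a bond order of 0.19 for C3-C9. On how far each has come: C3-C1 stands at 69% of its change in bond order, and C3-C9 stands at 18% of its change in bond order. The calculation also finds that on average the two forming and breaking bonds stand at 44% of their change in bond order. Where is the charge? The calculation finds C3 with a charge of 0.26 e and C9 with a charge of -0.34 e.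

How high is the saddle point? Before any energy you need the convention: energies are given in electronic energy at B3LYP-D3/TZVP in the gas phase, unless something else is named, and a barrier is counted from the reactant as the data set optimised it on its own. The RGD1 data set reports no path followed from this saddle point at a DFT level; it assigned the saddle point to this reaction with a trained classifier; the energies, at B3LYP-D3/TZVP, are the set's own, and the bond orders and charges are ours, at B3LYP-D3(BJ)/def2-SVP on the set's geometries. The calculation gives a barrier of 23.7 kcal/mol in electronic energy at B3LYP-D3/TZVP in the gas phase (above the reactant as the data set optimised it on its own). For the two sides it gives a reaction energy in electronic energy at B3LYP-D3/TZVP in the gas phase (between the molecules of the two sides, each as the data set optimised it on its own) that comes to -53.8 kcal/mol. For the way back it gives a 77.5 kcal/mol reverse barrier in electronic energy at B3LYP-D3/TZVP in the gas phase (above the product as the data set optimised it on its own).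

That leaves the verdicts, item by item. On the height of the barrier: the blind forecast of 18.0 kcal/mol for the barrier in electronic energy at B3LYP-D3/TZVP in the gas phase (above the reactant as the data set optimised it on its own) was 5.7 kcal/mol too low. On the forming bond: the blind forecast of 2.15 Å for C3-C9 at the transition state was 0.33 Å too short. On the breaking bond: the forecast of 1.85 Å for C3-C1 was 0.53 Å too short. On the position of the saddle point: the blind forecast that the transition state would be early does not hold: the saddle point is central.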